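In `C/[N:4]=[N+:6](\C)[N-:5]C(=O)C(F)F.CO[C:9]#[CH:8]>>CO[C:9]1=[CH:8][N:5](C(=O)C(F)F)[N:6](C)[N:4]1C`, N4-C9 and N5-C8 have to be made, but what has to be broken, and what stands on each side of the arrow?

The step drawn here, read from left to right, is a 1,3-dipolar cycloaddition of an azimine to an alkyne.

Let us take your bonds one at a time. N4-C9 forms, and N5-C8 forms. As drawn, no bond breaks outright: N4-N6 drops to a single bond, and C9-C8, a triple bond on the left, is a double bond on the right.

Now the molecules. Two stand on the left. One is a chain of three nitrogens, with N6 in the middle and N4 and N5 at its ends. N4 carries a methyl group and is doubly bonded to N6. N6 carries a second methyl group and the formal positive charge. N5 carries the formal negative charge and a difluoroacetyl group, attached through its carbonyl carbon. The other molecule is methoxyacetylene: C9 carries the methoxy group through its oxygen, and C8 carries a hydrogen. One molecule stands on the right, a five-membered ring of three nitrogens and two carbons, with no formal charge on N5 or N6.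

The two levels differ in how the energy is computed, not in the structures: the geometries are those of B3LYP-D3(BJ)/def2-SVP; the comparison is of electronic energies in the gas phase; reaction energies are differences between the separate, relaxed molecules of the two sides.

The reaction energy of this step is -67.3 kcal/mol at B3LYP/def2-SVP, -74.9 kcal/mol at B3LYP-D3(BJ)/def2-SVP; that is a shift of -7.6 kcal/mol.

Among the 413 steps counted for this class, the median shift is -8.1 kcal/mol and eight of ten fall between -9.8 kcal/mol and -6.8 kcal/mol; this step is among those counted and lies inside that span.

For a further step in this class, the reaction energy at B3LYP-D3(BJ)/def2-SVP is estimated as the one at B3LYP/def2-SVP less 8.1 kcal/mol, give or take 1.7 kcal/mol, that span's farthest reach from its median; that margin is on the change of level alone.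

This step by the rule: -67.3 kcal/mol less 8.1 kcal/mol comes to -75.4 kcal/mol, where B3LYP-D3(BJ)/def2-SVP gives -74.9 kcal/mol; the two values lie 0.5 kcal/mol apart, inside the margin. This step's reaction energy is better taken from ωB97M-V/def2-TZVP, which on the same geometries gives -72.8 kcal/mol.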